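`Cl[C:4](/[CH:7]=[CH:9]\[CH:10]=[CH:5]/[CH:6]=[CH2:2])=[CH2:1]`

Chlorine is the one substituent on this chain, and it sits on C4. C4 also carries the methylene end C1 through a drawn double bond, and on its other side it is joined to C7. From C7 the chain runs through C9, C10, C5 and C6 to the second methylene end, C2, which is doubly bonded to C6. C1 and C2 carry hydrogens alone, and C1 stands next to the carbon with the chlorine.

The reaction as drawn is `Cl[C:4](/[CH:7]=[CH:9]\[CH:10]=[CH:5]/[CH:6]=[CH2:2])=[CH2:1]>>Cl/[C:4]1=[CH:7]/[CH:9]=[CH:10]\[CH:5]=[CH:6]/[CH2:2][CH2:1]1`.

Reading the two sides of the arrow, C2-C1 forms, a new bond between the two methylene ends. C4-C1, C9-C7, C5-C10 and C2-C6 each drops to a single bond. C7-C4, C10-C9 and C6-C5 each rises to a double bond. The product holds an eight-membered ring with the chlorine on one of its doubly bonded carbons.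

The step drawn here, read from left to right, is an 8 pi electrocyclic ring closure of an octatetraene. The overall barrier would be counted from the lowest conformer of the tetraene; the reactant end of the computed path is a coiled form of the chain that lies above that conformer, so a height counted from that end is smaller and is not the overall barrier of the reaction.

Two conventions hold from here on: energies are given in electronic energy at B3LYP-D3(BJ)/def2-SVP in the gas phase and a barrier is counted from the minimum at the reactant end of the path, unless something else is named, and the charges are IAO charges and the bond orders are of Wiberg's kind, in the IAO basis.

The chain has two ends to join, C1 and C2, and the course of the energy between them is open. Where does the transition state lie?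

The transition state is reached at 24% of the stretch of the path in which the bonds change.

The bond that makes the ring is C2-C1. How far has that forming bond come at the transition state?

Early or late is judged here by the bond order: the forming bond has come 22% of its way at the transition state (early under 40%, late over 60%), which makes it early; the place on the way, in per cent of the stretch, is a second measure. The path has a single stage.

C4 keeps its chlorine on both sides of the arrow, and C1 stands beside it. How high is the climb to the transition state?

The climb comes out as a 1.3 kcal/mol barrier in electronic energy above the minimum at the reactant end of the path at B3LYP-D3(BJ)/def2-SVP in the gas phase. Beside it stands a 4.7 kcal/mol barrier in electronic energy above the minimum at the reactant end of the path at ωB97M-V/def2-TZVP//B3LYP-D3(BJ)/def2-SVP in the gas phase.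

Take C2-C1 on the path: 25% of the way along the stretch of the path in which the bonds change, the electronic energy at B3LYP-D3(BJ)/def2-SVP in the gas phase lies 1.3 kcal/mol above the minimum at the reactant end of the path; C2-C1 measures 2.36 Å (bond order 0.28).

By which point of the stretch has C2-C1 made half of its change?

C2-C1 has made half of its change by 41% of the stretch of the path in which the bonds change.

C2-C1 is again the bond to look at: 75% of the way along the stretch of the path in which the bonds change, the electronic energy at B3LYP-D3(BJ)/def2-SVP in the gas phase lies 18.8 kcal/mol below the minimum at the reactant end of the path; C2-C1 measures 1.63 Å (bond order 0.92).

At 75% of that stretch the path is not yet at its end: the energy there lies 5.7 kcal/mol above the minimum at the product end of the path. The calculation gives a reaction energy that comes to -24.5 kcal/mol in electronic energy between the minima at the two ends of the path at B3LYP-D3(BJ)/def2-SVP in the gas phase.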